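How high is the barrier for this step on palladium? Before we touch any energy, we put the step on the board and read it: `[Pd+:5]<-1(<-[P:1](C)(C)C)(<-[CH2:3]=[CH:2]1C(=O)OC)(<-[P:6](C)(C)C)[c:4]1cc2[nH]c(CCc3ccccc3)nc2c([N+](=O)[O-])c1>>[Pd+:5]1(<-[P:1](C)(C)C)(<-[P:6](C)(C)C)<-[c:4]2(cc(c3nc(CCc4ccccc4)[nH]c3c2)[N+](=O)[O-])[CH2:3][C@@H:2]1C(=O)OC`. The step is the shift of an aryl carbon from cationic palladium to a bound alkene. We keep the atom labels in view as we talk. The source of both geometries and energies is OrbMol v2, which is a neural network potential. The aryl group is a benzimidazole: its carbon C4 sits on the benzene ring, a nitro group sits on that same ring, and a phenylethyl chain sits on the imidazole carbon between the ring nitrogens. The alkene is methyl acrylate, with C3 as its terminal methylene carbon and C2 carrying the methyl ester. Pd5 holds C4 directly and holds C2 and C3 side-on. At the start Pd5 carries two trimethylphosphine ligands. In the drawing C4-C3 forms while Pd5-C3 breaks, C2-C3 drops from a double to a single bond, Pd5-C2 becomes a σ bond and Pd5-C4 loosens.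

The board now carries the whole cast, and we can list what the picture alone leaves open. What charge does the whole carry, and does anything sit beside it? The system holds a single positive charge overall, with no counterion. How do the ligands sit around Pd5 at each end of the step? On Pd5, C4 lies opposite P6 at the start and C2 opposite P1 at the end, and no rearranged form was calculated. Where does the alkene lie before anything happens? At the start the alkene already lies near the plane of the other ligands, and the cost of turning it from an upright form is not counted. And what becomes of C4 once it has its new partner? At the end C4 still fills a site on Pd5, and the drawing gives this looser hold as an arrow.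

Now we walk the three points, starting with the carbon framework. At the transition state C4-C3 measures 2.09 Å; it is 2.64 Å before the step and 1.53 Å after the step. At the transition state C2-C3 measures 1.41 Å; it is 1.36 Å before the step and 1.52 Å after the step. We move on to the metal and its carbons. Pd5-C4 moves from 2.05 Å before the step to 2.13 Å in the transition structure. Pd5-C3 moves from 2.41 Å before the step to 2.35 Å at the saddle and to 2.72 Å after the step. Pd5-C2 is 2.16 Å at the saddle point and 2.08 Å after the step. The phosphorus atoms come last on this pass. Before the step Pd5-P6 is 2.41 Å, at the saddle point 2.33 Å, after the step 2.26 Å. Pd5-P1 comes to 2.33 Å at the transition state, against 2.30 Å before the step and 2.40 Å after the step.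

OrbMol v2 approximates ωB97M-V/def2-TZVPD, and a small network taught at that level on similar steps corrected the electronic energies. We clear a corner of the board for the energy column. The scale is gas-phase electronic energy, from the starting minimum, save where noted. Our answer to the opening question is a 4.2 kcal/mol barrier in electronic energy. The path was followed from a single initial conformer. Beside it we write 4.3 kcal/mol as the free energy of activation at 298 K and one atmosphere (Grimme's treatment of low modes). Thermal terms come from the uncorrected potential. The end lies 23.5 kcal/mol below the start in electronic energy. In free energy at 298 K, end minus start is -22.2 kcal/mol. The last entry in our column is a return barrier of 27.7 kcal/mol in electronic energy. The earlier and later steps of the cycle were not computed.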